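Question: for the rearrangement `[H]/[N:9]=[N:4]\[C:3]#[C:7]NC>>[H]/[N:9]=[C:7](/NC)[C:3]#[N:4]`, what would a reader of the structures alone forecast for the transition state and the barrier, what does the calculation give, and how does each guess stand against it?

On seeing the structures, the forecaster thought of a shift of the terminal nitrogen within one molecule, with a small ring as the shape of the transition state. The forecaster reasoned that such a ring gives poor orbital overlap, so that the barrier should be high whatever the gain in energy. It reasoned further that the methylamino group would push electron density through the triple bond into the azo group. The forecaster argued that this push should weaken the nitrogen-nitrogen bond and make the migrating nitrogen a stronger nucleophile, but that it should also make the receiving carbon a poorer partner for it. The two effects were expected to cancel roughly, and the forecaster concluded that the barrier should be lowered somewhat compared with an unsubstituted shift. On geometry, the forecaster judged that the new bond would still be long at the saddle point, while the ring would force a marked stretch of the breaking bond. Its committed guess for the position of the transition state was central.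

Now the structures themselves. The reactant is `[H]/[N:9]=[N:4]\[C:3]#[C:7]NC` and the product is `[H]/[N:9]=[C:7](\[C:3]#[N:4])NC`, a single molecule. Between the two drawings N9-N4 breaks and C7-N9 forms. The atoms N9, N4, C3 and C7 make up a ring of four atoms at the transition state. In the product C3 and N4 are the cyano group, and C7 carries the methylamino group and the imine nitrogen N9.

The geometry comes next. The calculation gives N9-N4 at 1.27 Å in the reactant as the data set optimised it. At the saddle point it gives N9-N4 at 1.37 Å and C7-N9 at 1.93 Å at the transition state. For reference, the calculation gives C7-N9 at 1.29 Å in the product as the data set optimised it. The saddle point has a single imaginary frequency of 612i cm-1.

A word on definitions: charges are IAO charges and bond orders are Wiberg bond orders in the IAO basis, at B3LYP-D3(BJ)/def2-SVP on the data set's geometries. The calculation gives N9-N4 with a bond order of 1.25 at the transition state and C7-N9 with a bond order of 0.60. For the other two ring bonds it gives C7-C3 with a bond order of 1.23 and C3-N4 with a bond order of 1.61. On how far each has come: N9-N4 has made 31% of its change in bond order, and C7-N9 has made 29% of its change in bond order. As an average, the two forming and breaking bonds have made 30% of their change in bond order on average. The charges can be set side by side as well. The calculation gives a charge of -0.29 e on N9 in the reactant as the data set optimised it and a charge of 0.02 e on C7. At the saddle point it gives a charge of -0.31 e on N9 at the transition state and a charge of 0.11 e on C7.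

The question now turns to energies, and what follows is electronic energy at B97-D3/def2-mSVP in the gas phase wherever nothing else is named, with each barrier counted from the reactant as the data set optimised it. The energies at B97-D3/def2-mSVP are those of the data set of Grambow, Pattanaik and Green; the set checked that the motion of the imaginary mode fits the bonds that change and reports no path followed down from the saddle point; bond orders, charges and any energy named at B3LYP-D3(BJ)/def2-SVP are ours, on the data set's geometries. The data set lists this step in the opposite direction: the side told here as the reactant is the one that it lists as the product, and the barrier told here is counted from the data set's own energies of the saddle point and of that side. The calculation gives a barrier in electronic energy at B97-D3/def2-mSVP in the gas phase (above the reactant as the data set optimised it) that comes to 59.3 kcal/mol. For the balance between the two sides it gives a -65.9 kcal/mol reaction energy in electronic energy at B97-D3/def2-mSVP in the gas phase (between the two sides as the data set optimised them). For the back reaction it gives a reverse barrier in electronic energy at B97-D3/def2-mSVP in the gas phase (above the product as the data set optimised it) that comes to 125.2 kcal/mol.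

The verdicts follow, item by item. On the breaking bond: the blind forecast of 1.60 Å for N9-N4 at the transition state came out 0.23 Å too long. On the forming bond: the forecast of 1.85 Å for C7-N9 came out 0.08 Å too short, which counts as a hit. On the position of the saddle point: the blind forecast that the transition state would be central does not hold: the transition state is early. On the height of the barrier: the blind forecast of 36.0 kcal/mol for the barrier in electronic energy at B97-D3/def2-mSVP in the gas phase (above the reactant as the data set optimised it) came out 23.3 kcal/mol too low.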